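`O=[S:2]1(=O)[CH2:1][CH:8]=[CH:3][C@@H:7]1c1cccc(F)c1`

Let's put the bonds on the board. C1-S2 and C7-S2 break, so S2 leaves with its two oxygens as sulfur dioxide, `O=S=O`. C1-C8 rises to a double bond, C3-C7 rises to a double bond, and C8-C3 drops to a single bond. The ring of `O=[S:2]1(=O)[CH2:1][CH:8]=[CH:3][C@@H:7]1c1cccc(F)c1` has five atoms, and we draw it opening to the diene `[CH2:1]=[CH:8]/[CH:3]=[CH:7]/c1cccc(F)c1`, with the fluorophenyl group still on C7.

The saddle point of this step and the minima on both sides are optimised at B3LYP-D3(BJ)/def2-SVP in the gas phase. We keep those geometries from here on, and every other level we bring in is a single point on them. Before we write any energy on the board, we fix our convention: unless something else is named, an energy here is an electronic energy at B3LYP-D3(BJ)/def2-SVP in the gas phase, and a barrier is counted from the reactant at its lowest located minimum.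

Two questions stay open for us. What does each new level do to the barrier? And how high is the barrier at each level? We take the shifts, one level at a time, beginning with the level that keeps the method of the geometry's own level and exchanges its basis set: in electronic energy in the gas phase, the change from B3LYP-D3(BJ)/def2-SVP to B3LYP-D3(BJ)/def2-TZVP//B3LYP-D3(BJ)/def2-SVP raises the barrier, counted from the reactant at its lowest located minimum, by 3.9 kcal/mol. Next we take a level that differs in both parts of its name: in electronic energy in the gas phase, the change from B3LYP-D3(BJ)/def2-SVP to B3LYP/6-31G(d)//B3LYP-D3(BJ)/def2-SVP moves the barrier, counted from the reactant at its lowest located minimum, by 0.6 kcal/mol, which counts as about the same. The last level carries a third method name on that second basis set: in electronic energy in the gas phase, the change from B3LYP-D3(BJ)/def2-SVP to M06-2X/6-31G(d)//B3LYP-D3(BJ)/def2-SVP raises the barrier, counted from the reactant at its lowest located minimum, by 9.9 kcal/mol.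

Now we write the barriers themselves in a column, in that same order, with the geometry's own level at the head. At the head stands a barrier of 15.7 kcal/mol in electronic energy above the reactant at its lowest located minimum at B3LYP-D3(BJ)/def2-SVP in the gas phase. Beneath it we write a barrier of 19.6 kcal/mol in electronic energy above the reactant at its lowest located minimum at B3LYP-D3(BJ)/def2-TZVP//B3LYP-D3(BJ)/def2-SVP in the gas phase. The third line holds a barrier of 16.4 kcal/mol in electronic energy above the reactant at its lowest located minimum at B3LYP/6-31G(d)//B3LYP-D3(BJ)/def2-SVP in the gas phase. The column closes with a barrier of 25.7 kcal/mol in electronic energy above the reactant at its lowest located minimum at M06-2X/6-31G(d)//B3LYP-D3(BJ)/def2-SVP in the gas phase.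

Let's turn to the far end of the step, where sulfur dioxide and the diene stand apart from each other, and set them against the ring we began with. What sign does the reaction energy carry at each of these levels? We start again at the head of the column, where the calculation has a reaction energy in electronic energy between the separate, relaxed molecules of the two sides at B3LYP-D3(BJ)/def2-SVP in the gas phase that comes to 3.3 kcal/mol. The second line holds a reaction energy in electronic energy between the separate, relaxed molecules of the two sides at B3LYP-D3(BJ)/def2-TZVP//B3LYP-D3(BJ)/def2-SVP in the gas phase that comes to 7.3 kcal/mol. On the third we write a reaction energy in electronic energy between the separate, relaxed molecules of the two sides at B3LYP/6-31G(d)//B3LYP-D3(BJ)/def2-SVP in the gas phase that comes to -2.9 kcal/mol. The last line of the board carries a reaction energy in electronic energy between the separate, relaxed molecules of the two sides at M06-2X/6-31G(d)//B3LYP-D3(BJ)/def2-SVP in the gas phase that comes to 11.3 kcal/mol. Outside that comparison, ωB97M-V/def2-TZVP, which benchmarks usually find more accurate, gives this step a barrier of 29.4 kcal/mol and a reaction energy of +13.4 kcal/mol on the same geometries.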